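Three bonds have to be made or broken in `C/[CH:1]=[C:4](/C)[O:9][B:6](C)C.C[CH:2]=[O:3]>>C[C@@H:1]([C:4](C)=[O:9])[C@H:2](C)[O:3][B:6](C)C`: C1-C2, B6-O3 and O9-B6.

As drawn, from left to right, this step is an aldol addition of a boron enolate to an aldehyde over a ring of six in which boron passes from the enolate's oxygen to the aldehyde's.

What are the molecules on each side? On the left stand the boron enolate `C/[CH:1]=[C:4](/C)[O:9][B:6](C)C`, whose oxygen O9 carries a dimethylboron group, and acetaldehyde `C[CH:2]=[O:3]`, with C2 as its carbonyl carbon and O3 as its carbonyl oxygen. On the right stands a single molecule, `C[C@@H:1]([C:4](C)=[O:9])[C@H:2](C)[O:3][B:6](C)C`, a ketone that also carries a dimethylboron group on an oxygen of its chain.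

Which bonds are new, and which are gone? C1-C2 is a new carbon-carbon bond, joining the end carbon of the enolate to the carbonyl carbon of the aldehyde. B6-O3 is a new bond, and it places boron on the aldehyde's oxygen. O9-B6 is lost, and O9 is the ketone oxygen on the right.

What happens to the drawn double bonds? C1-C4 drops to a single bond. O3-C2 drops to a single bond. C4-O9 rises to a double bond.

What sits at the reacting atoms? C1 and C2 each bear a methyl group and a hydrogen, and C4 bears a methyl group. On the left, the methyl group on C1 stands on the same side of the double bond as O9. On the right, C1 and C2 are both stereocentres, each with its configuration as drawn.

A single level serves throughout, B3LYP-D3(BJ)/def2-SVP in the gas phase, for geometries and harmonic frequencies too; both reaction energies are differences between the separate, relaxed molecules of the two sides, product side less reactant side; in this class two molecules become one. This step's reaction energy is -27.4 kcal/mol in electronic energy and -23.2 kcal/mol with zero-point energy: a correction of +4.2 kcal/mol. Every vibration keeps some energy even at absolute zero, its zero-point energy; where two molecules join, part of their translation and rotation turns into new vibrations, which add to the product side's zero-point energy. Whatever the class, over 22,029 computed steps in which two molecules become one, the largest with 28 non-hydrogen atoms, the correction has a median of +4.5 kcal/mol, and four in five lie between +3.4 kcal/mol and +5.6 kcal/mol; so a step of no known class is estimated by its electronic reaction energy plus 4.5 kcal/mol, with 1.1 kcal/mol as the margin. That count is mostly of cycloadditions, though, and a whole class of any kind can lie outside its margin. Narrowed to this class (54 counted steps) the median correction is +4.2 kcal/mol and four in five fall between +3.5 kcal/mol and +4.8 kcal/mol; this step's own correction lies inside that range. The finer rule puts the reaction energy with zero-point energy of a further step of the class at its electronic reaction energy plus 4.2 kcal/mol, margin 0.7 kcal/mol, that range's farthest reach from its median; the two margins come from how far the corrections scatter; the error of the level itself is in neither. This step by the coarser rule: -22.9 kcal/mol, against -23.2 kcal/mol from the calculation, a gap of 0.3 kcal/mol, inside that rule's margin of 1.1 kcal/mol. The class's rule on this step: -27.4 kcal/mol plus 4.2 kcal/mol gives -23.2 kcal/mol, which is the computed value to the tenth; on this step the class's rule is the closer of the two.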